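`CC(=O)O/[CH:9]=[CH:3]\[CH:4]=[CH2:6].FC(F)(F)[CH:5]=[O:8]`

Notes to self, read straight off the drawings. The acetoxy group hangs through its ester oxygen on C9, an end carbon of the diene `CC(=O)O/[CH:9]=[CH:3]\[CH:4]=[CH2:6]`, and C9 carries one hydrogen besides. The other end of that diene, C6, is a plain methylene with two hydrogens and no substituent. C3 and C4, in the middle, carry one hydrogen each. In the partner, the aldehyde `FC(F)(F)[CH:5]=[O:8]`, the trifluoromethyl group sits directly on the carbonyl carbon C5, beside the aldehyde hydrogen, and O8 is the carbonyl oxygen. The carbonyl and the methyl of the acetoxy group stay outside the reacting atoms; they ride along on the oxygen attached to C9. The reacting set is therefore the four diene carbons plus the two atoms of the aldehyde group.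

Now the changes. C6-C5 forms, joining the methylene end to the carbonyl carbon, and C9-O8 forms, joining the acetoxy-bearing end to the carbonyl oxygen. C6-C4 drops to a single bond, C3-C9 drops to a single bond and C5-O8 drops to a single bond. C4-C3 rises to a double bond. Those two new bonds close a ring.

The product is `CC(=O)O[C@H:9]1[CH:3]=[CH:4][CH2:6][C@@H:5](C(F)(F)F)[O:8]1`, a six-membered ring of five carbons and one oxygen. Walking round it: O8, C9, C3, C4, C6, C5, and back to O8. C9 holds the acetoxy group, its hydrogen and ring oxygen O8, which gives that carbon two oxygens. C3 and C4 are the ring alkene, and C6 is a ring methylene. C5 holds the trifluoromethyl group, its hydrogen and O8, and the two substituted carbons flank the ring oxygen. Both C9 and C5 are stereocentres in the drawn product.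

As drawn, this reaction is a hetero-Diels-Alder reaction of a diene with a heterodienophile; a card of that class is counted over 36 such reactions that we have computed ourselves, each with a path that joins its two ends; all of them are computed here along the path that takes the exo approach, and pair butadiene or a 1-substituted open-chain diene with an aliphatic aldehyde. At ωB97M-V/def2-TZVP//B3LYP-D3(BJ)/def2-SVP in the gas phase, all energies are electronic; a barrier counts from the separated molecules. From 21.1 kcal/mol to 30.8 kcal/mol run the middle eight tenths of the card's barriers; the median of all is 27.4 kcal/mol. The card's test on itself: each member is left out in turn and given the median of the others; the mean absolute error is 2.8 kcal/mol, and 50% of the estimates lie within two kcal/mol. This reaction's own estimate, made without it, is 27.5 kcal/mol. Computed for this reaction itself, the barrier is 16.9 kcal/mol. Among the card's barriers this one lies under the lower end of the span that holds eight of ten. The estimate came out 10.6 kcal/mol too high, a miss larger than the card's mean error of 2.8 kcal/mol. At the saddle point, C6-C5 measures 2.00 Å to 2.19 Å in eight of ten of the card's reactions, 2.08 Å by the card's estimate and 2.06 Å in the calculation; C9-O8 measures 1.87 Å to 2.05 Å in eight of ten of the card's reactions, 1.97 Å by the card's estimate and 2.13 Å in the calculation. By how far its bonds have changed, this is an early transition state.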